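`[CH2:3]=[N+:5]=[N-:4].C/[CH:9]=[CH:8]/C>>C[C@H:9]1[CH2:3][N:5]=[N:4][C@@H:8]1C`

`[CH2:3]=[N+:5]=[N-:4].CO/[CH:9]=[CH:8]/C>>CO[C@@H:9]1[CH2:3][N:5]=[N:4][C@H:8]1C`

Read from left to right, both reactions drawn here are of one class: each is a 1,3-dipolar cycloaddition of a diazo compound to an alkene.

The single change between the two structures is the group on C9 of the alkene: a methyl group in the methyl member, a methoxy group, attached through its oxygen, in the methoxy member. C8 carries a methyl group in both. The other molecule in both reactions is diazomethane, in which the methylene carbon C3 is joined to the central nitrogen N5, and N5 to the terminal nitrogen N4; N5 bears the formal positive charge and N4 the formal negative one. Two bonds form, C3-C9 and N4-C8, and none is drawn as breaking. C3-N5 drops to a single bond, and so does C9-C8. The changed group therefore sits directly on a reacting atom, one end of the new C3-C9 bond. Each product is a ring of five atoms, in the sequence C3, C9, C8, N4, N5, with a double bond between N4 and N5.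

The level B3LYP-D3(BJ)/def2-SVP and the gas phase apply to every barrier here; one set of geometries, from B3LYP-D3(BJ)/def2-SVP, serves both kinds of energy, and the harmonic frequencies come from there too; gaps of 1.0 kcal/mol or less are left uncalled; either member's barrier starts from the separated molecules; a free energy here means 298.15 K and an ideal gas at 1 atm for every molecule; at the saddle point the two molecules move as one: of two molecules' translation and rotation only one molecule's is left, and the free energy counts that loss where the electronic energy does not. The methyl member comes to a barrier of 15.4 kcal/mol in electronic energy, the methoxy member to one of 18.2 kcal/mol: the two lie 2.8 kcal/mol apart, and the methyl member has the lower barrier. The methyl member's barrier stands at 28.2 kcal/mol and the methoxy member's at 31.0 kcal/mol in free energy, a gap of 2.8 kcal/mol with the methyl member as the lower. The barriers move by +12.8 kcal/mol for the methyl member and by +12.8 kcal/mol for the methoxy member between electronic energy and free energy: taken as the methoxy member's barrier less the methyl member's, the gap is +2.8 kcal/mol before the change and after, the same to the tenth. For the 122 pairs counted in this class, which 139 reactions make up, by size, the median move is 13.7 kcal/mol for a barrier and 0.5 kcal/mol for a gap, and eight gaps of ten move by 1.0 kcal/mol or less; of the 102 pairs whose gap is called in electronic energy, the order in free energy is the same in 99, the reverse in none and too close to call in 3; this pair is one of those counted. Where a further pair of the class comes in, the gap in free energy is usually found within 1.0 kcal/mol of the gap in electronic energy; a single barrier is another matter: its median move, 13.7 kcal/mol, is at least twice the gap's, 0.5 kcal/mol; the 1.0 kcal/mol comes from the spread of the gaps' moves and says nothing of the error of the harmonic treatment. With 0.0 kcal/mol, the move of this pair's gap lies within the allowance of 1.0 kcal/mol; the pair's order holds: the methyl member has the lower barrier in electronic energy and in free energy.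

How often such an estimate holds was counted on some computed cases of the class; for further cases it may hold less often.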